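`O=[C:6]=[C:8](Cl)Cl.CCOC(=O)[C:1]#[C:5]CC`

On one molecule two chlorine atoms sit on C8, and C8 is double-bonded to C6, which carries an oxygen through a second double bond. On the other molecule C1 and C5 share a triple bond, with an ester group on C1 and an ethyl group on C5. The reaction as drawn is `O=[C:6]=[C:8](Cl)Cl.CCOC(=O)[C:1]#[C:5]CC>>CCOC(=O)[C:1]1=[C:5](CC)[C:8](Cl)(Cl)[C:6]1=O`. Partner A is `O=[C:6]=[C:8](Cl)Cl`, which bears C6 and C8, and partner B is `CC[C:5]#[C:1]C(=O)OCC`, which bears C1 and C5. The step drawn here, read from left to right, is a [2+2] cycloaddition of a ketene with an alkyne to a cyclobutenone.

Which bonds have to change? Two bonds form, C8-C5 and C6-C1. C8-C6 drops to a single bond. The triple bond of partner B appears in the product as a double bond that still carries the ester group and the ethyl group. The product has a four-membered ring, with the oxygen and the two chlorine atoms on neighbouring ring carbons. So the carbon with the oxygen meets the carbon with the ester group, and the carbon with the chlorine atoms meets the carbon with the ethyl group.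

How long are the two new bonds at the saddle point? The optimised structure, with a single imaginary frequency of 259i cm-1, has lengths of 2.87 Å for C8-C5 and 1.83 Å for C6-C1 at the transition state. The path closes with C8-C5 at 1.52 Å at the product end of the path and C6-C1 at 1.49 Å.

Lengths alone leave open how much bonding is present. Charges are IAO charges and bond orders are Wiberg bond orders in the IAO basis, at B3LYP-D3(BJ)/def2-SVP. How far has each new bond come? The structure shows a bond order of 0.09 for C8-C5 at the transition state and a bond order of 0.44 for C6-C1. At the transition state, C8-C5 is less advanced than C6-C1. Which bond carries the motion across the saddle point? C6-C1 makes up 97% of the stretching of the two forming bonds in the imaginary mode. Where on the path does this structure stand? On average the two forming bonds stand at 26% of their change in bond order at the transition state, and this is an early transition state.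

Which partner gives electrons on the way there? Partner B has given up 0.28 e of charge at the transition state, and partner A has taken up 0.28 e of charge at the transition state. How do the frontier orbitals of the two partners line up? The gap from the HOMO of partner A to the LUMO of partner B at B3LYP-D3(BJ)/def2-SVP, 5.5 eV, is larger than the gap from the HOMO of partner B to the LUMO of partner A at B3LYP-D3(BJ)/def2-SVP, 4.8 eV.

How high is the climb? What follows is electronic energy at ωB97M-V/def2-TZVP on geometries from B3LYP-D3(BJ)/def2-SVP in the gas phase, with each barrier counted from the separated molecules, wherever nothing else is named. The calculation gives a barrier that comes to 13.6 kcal/mol in electronic energy above the separated molecules at ωB97M-V/def2-TZVP//B3LYP-D3(BJ)/def2-SVP in the gas phase.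

What does it cost to bend each partner into shape, and what does their contact return? The 21.8 kcal/mol of electronic energy to distort partner A, the 5.6 kcal/mol of electronic energy to distort partner B and the electronic interaction energy of -19.6 kcal/mol between them add up to the barrier of 7.8 kcal/mol in electronic energy above the separated molecules at B3LYP-D3(BJ)/def2-SVP in the gas phase.

Where does the step end? The path arrives at the four-membered ring with a reaction energy that comes to -59.3 kcal/mol in electronic energy between the separate, relaxed molecules of the two sides at ωB97M-V/def2-TZVP//B3LYP-D3(BJ)/def2-SVP in the gas phase.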